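Two new bonds have to be made in `C/[CH:5]=[CH:6]/[CH:7]=[CH:1]/C.CC(=O)OC[CH:8]=[O:3]>>CC(=O)OC[C@H:8]1[C@H:5](C)[CH:6]=[CH:7][C@H:1](C)[O:3]1`: C5-C8 forms and C1-O3 forms. Let us read the rest off the drawing. The chain C5, C6, C7, C1 carries a methyl group at each end, and C8 carries the acetoxymethyl group and its double bond to O3. On the way to the product, C5-C6 drops to a single bond, C7-C1 drops to a single bond, C8-O3 drops to a single bond, and C6-C7 rises to a double bond. Walking round the product we meet a six-membered ring: C8, C5, C6, C7, C1, O3, and back to C8.

The step drawn here, read from left to right, is a hetero-Diels-Alder reaction of a diene with a heterodienophile.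

We work with the exo saddle point, where the reacting atoms form a ring of six atoms. That saddle point and the minima on both sides are optimised at B3LYP-D3(BJ)/def2-SVP; M06-2X/6-311+G(d,p) and ωB97M-V/def2-TZVP are single points on those geometries. So three levels stand on the board, and we have questions for them. How high is the barrier at each? How far does each single-point level shift it from the number at the geometry's own level? What reaction energy does each one give?

Before we write any energy, we fix the convention: unless the sentence names something else, read every energy as electronic energy at B3LYP-D3(BJ)/def2-SVP in the gas phase and every barrier as measured from the separated molecules. We take the single-point levels in turn. For the first of them, going from B3LYP-D3(BJ)/def2-SVP to M06-2X/6-311+G(d,p)//B3LYP-D3(BJ)/def2-SVP, in electronic energy in the gas phase, raises the barrier, counted from the separated molecules, by 4.1 kcal/mol. For the second, going from B3LYP-D3(BJ)/def2-SVP to ωB97M-V/def2-TZVP//B3LYP-D3(BJ)/def2-SVP, in electronic energy in the gas phase, raises the barrier, counted from the separated molecules, by 5.2 kcal/mol. With the shifts on the board, we write the barriers themselves: on the geometries optimised at B3LYP-D3(BJ)/def2-SVP, the saddle point's and those of the minima on both sides, the barrier in electronic energy above the separated molecules in the gas phase comes to 18.9 kcal/mol at B3LYP-D3(BJ)/def2-SVP, 23.0 kcal/mol at M06-2X/6-311+G(d,p) and 24.1 kcal/mol at ωB97M-V/def2-TZVP.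

Now the product side of the board. The calculation starts us off with a reaction energy of -27.4 kcal/mol in electronic energy between the separate, relaxed molecules of the two sides at B3LYP-D3(BJ)/def2-SVP in the gas phase. Next on the board stands a reaction energy of -29.1 kcal/mol in electronic energy between the separate, relaxed molecules of the two sides at M06-2X/6-311+G(d,p)//B3LYP-D3(BJ)/def2-SVP in the gas phase. The last line we write carries a reaction energy of -28.0 kcal/mol in electronic energy between the separate, relaxed molecules of the two sides at ωB97M-V/def2-TZVP//B3LYP-D3(BJ)/def2-SVP in the gas phase.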